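The forecaster had before it only the drawn structures, the list of bonds that change, the level and the medium; no length, no bond order and no energy from the calculation was available to it. The reactant is `N[C:3](=[O:8])[CH2:6][C@H:4]1C[O:5]1`, an amide whose carbonyl carbon C3 is joined through the methylene carbon C6 to the epoxide carbon C4. The product is `N[C-:3]=[O+:8][CH:4]1C[O:5][CH2:6]1`, in which a four-membered ring holds O5 and C6, and C4 carries the former carbonyl oxygen O8. Read off the labelled reaction `N[C:3](=[O:8])[CH2:6][C@H:4]1C[O:5]1>>N[C-:3]=[O+:8][CH:4]1C[O:5][CH2:6]1`, four bonds are exchanged in the same step. C6-O5 forms and O8-C4 forms. C3-C6 breaks and C4-O5 breaks. As drawn, the product bears a formal negative charge on C3 and a formal positive charge on O8, and the reacting atoms of the transition state make up a ring of five.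

The forecaster reasoned that an exchange of a carbon-carbon bond against a carbon-oxygen bond would be orbitally disfavoured and would demand a distorted, charge-separated transition state. It reasoned that opening a three-membered ring only to close a four-membered one should give no net help. In the forecaster's view the nitrogen could not make a negatively charged C3 comfortable. From these points a very large barrier was expected. The forecaster held that the product would lie high above the reactant, so that the transition state should look like the product. C3-C6 was accordingly expected to be strongly stretched, and C6-O5 was expected to be already fairly developed.

Geometry comes before energy. At the start of the path the calculation gives C3-C6 at 1.53 Å at the reactant end of the path and C4-O5 at 1.42 Å. The saddle point it locates shows lengths of 2.03 Å for C6-O5 and 1.54 Å for O8-C4 and 1.98 Å for C3-C6 and 2.06 Å for C4-O5 at the transition state. For the end point the calculation gives C6-O5 at 1.44 Å at the product end of the path and O8-C4 at 1.41 Å.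

How far has each bond gone at the saddle point? A convention is needed here: by bond order is meant the Wiberg bond order in the IAO basis, by charge the IAO charge, at B3LYP-D3(BJ)/def2-SVP. On that footing, C4-O5 has made 87% of its change in bond order at the transition state, and O8-C4 has made 80% of its change in bond order. For the other pair, C3-C6 has made 46% of its change in bond order, and C6-O5 has made 40% of its change in bond order. Across the pairs, at the transition state, C3-C6 is less advanced than C4-O5, and at the transition state, O8-C4 is further along than C6-O5. The calculation also finds that along the path the bonds change in one stage. As an overall figure, the four forming and breaking bonds have made 63% of their change in bond order on average at the transition state. The epoxide oxygen carries a charge of -0.41 e on O5 at the reactant end of the path and a charge of -0.60 e on O5 at the transition state.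

The energies need their convention as well: the level is ωB97M-V/def2-TZVP//B3LYP-D3(BJ)/def2-SVP in the gas phase and the energies are given in electronic energy, unless something else is named; a barrier is counted from the minimum at the reactant end of the path. The calculation gives a barrier of 91.1 kcal/mol in electronic energy above the minimum at the reactant end of the path at ωB97M-V/def2-TZVP//B3LYP-D3(BJ)/def2-SVP in the gas phase. How does the figure depend on the functional? By the calculation, the same saddle point gives a barrier in electronic energy above the minimum at the reactant end of the path in the gas phase of 90.7 kcal/mol at B3LYP-D3(BJ)/def2-SVP, 95.4 kcal/mol at M06-2X/def2-TZVP and 91.1 kcal/mol at ωB97M-V/def2-TZVP. For the step as a whole the calculation gives a reaction energy of 47.7 kcal/mol in electronic energy between the minima at the two ends of the path at ωB97M-V/def2-TZVP//B3LYP-D3(BJ)/def2-SVP in the gas phase.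

The guesses can now be taken one at a time. On the height of the saddle point, the blind forecast of 72.0 kcal/mol for the barrier in electronic energy above the minimum at the reactant end of the path at ωB97M-V/def2-TZVP//B3LYP-D3(BJ)/def2-SVP in the gas phase came out 19.1 kcal/mol too low. On the breaking carbon-carbon bond, the blind forecast of 2.20 Å for C3-C6 at the transition state came out 0.22 Å too long. On the closing ring bond, the forecast of 1.95 Å for C6-O5 came out 0.08 Å too short, which counts as a hit. On the position of the saddle point along the path, the blind forecast that the transition state would be late holds: this is a late transition state.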